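Start at the reactant end of the path, with every bond still as drawn in two separate molecules. The reaction as drawn is `CCC(=O)c1cccc([C:8]#[N+:4][S-:1])c1.Br[C:6]#[CH:5]>>CCC(=O)c1cccc(-[c:8]2[n:4][s:1][cH:5][c:6]2Br)c1`. As drawn, from left to right, this step is a 1,3-dipolar cycloaddition of a nitrile sulfide to an alkyne.

The nitrile sulfide is `CCC(=O)c1cccc([C:8]#[N+:4][S-:1])c1`. Read it from the benzene ring outward. The ring carries two groups, meta to each other. One is a propanoyl group, a ketone with an ethyl chain on the carbonyl carbon, and none of its bonds changes in the reaction as drawn. The other is the reacting unit, a chain of three atoms: C8 hangs on the ring, a triple bond joins C8 to N4, and N4 is joined to S1. As drawn, N4 has a formal positive charge and S1 a formal negative charge. The aryl group sits on C8, while N4 and S1 carry no substituent at all.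

The alkyne is `Br[C:6]#[CH:5]`, bromoacetylene, which is two carbons with a triple bond between them. C6 bears the bromine and C5 bears a hydrogen. The molecule has no other atoms.

Now to the product, `CCC(=O)c1cccc(-[c:8]2[n:4][s:1][cH:5][c:6]2Br)c1`, an isothiazole. Walk around its five-membered ring: S1, N4, C8, C6, C5, and back to S1. Two bonds form on the way there, C8-C6 and S1-C5. No bond breaks in this step, and every atom of both reactants stays in the product. C8-N4 is a triple bond in the nitrile sulfide and a ring bond in the product. C6-C5 is a triple bond in the alkyne and a ring bond in the product.

The new C8-C6 bond joins the carbon carrying the aryl group to the carbon carrying bromine, so in the product the aryl group and the bromine stand on neighbouring ring atoms. The new S1-C5 bond joins sulfur to the carbon with the hydrogen, so C5 keeps its hydrogen right beside the sulfur. The benzene ring keeps its propanoyl group meta to C8. The formal charges on N4 and S1 are gone in the drawn product, which is neutral at every atom.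

Energies are electronic, at B3LYP-D3(BJ)/def2-SVP in the gas phase, counted from the complex of the two partners; how far a bond has come means the share made of its change in Wiberg bond order between the path's two ends. 15.5 kcal/mol is the barrier, -76.0 kcal/mol the reaction energy. The saddle point in numbers: C8-C6 2.40 Å (bond order 0.20) and S1-C5 2.67 Å (bond order 0.25). The 205 steps of its class, computed alike, have a median of 18% for how far the two forming bonds have come at the saddle point, and eight of ten lie between 16% and 20%; here it is 18% on the mean: this step lies inside that span. Cut in two at their median reaction energy, -75.4 kcal/mol, these steps part so: the more downhill half has its saddle points at a median of 17%, the other half at 19%: in this class the bonds have come less far at the saddle points of the more downhill steps; this step is of the more downhill half. Three classes computed alike, in the order of their median reaction energies, each with that median and with the median of how far the bonds have come at its saddle points: this step's own class, 205 steps: -75.4 kcal/mol, 18%; 165 steps of the kind a hetero-Diels-Alder reaction of a heterodiene with an alkene: -29.0 kcal/mol, 35%; 408 steps of the kind a cheletropic loss of sulfur dioxide from a 3-sulfolene to a diene: +1.1 kcal/mol, 54%. On a next step of this step's class allow for 2 points to either side of the class's median: eight of ten or more of its steps lie within that; less far the more downhill that next step is. On the same geometries the more reliable ωB97M-V/def2-TZVP gives this step a reaction energy of -84.8 kcal/mol. At ωB97M-V/def2-TZVP the median reaction energy for this step's class would be about -83 kcal/mol in place of -75.4 kcal/mol. At ωB97M-V/def2-TZVP the median reaction energy for the cheletropic loss of sulfur dioxide from a 3-sulfolene to a diene would be about +14 kcal/mol in place of +1.1 kcal/mol.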